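One bond has to form and two have to break in `CC[CH-:4][N+:3](C)(C)[CH2:5][CH3:7]>>CC[CH2:4][N:3](C)C.[CH2:5]=[CH2:7]`: H7-C4 forms, H7-C7 breaks and C5-N3 breaks. The reactant `CC[CH-:4][N+:3](C)(C)[CH2:5][CH3:7]` carries a formal negative charge on C4 and a formal positive charge on N3, and these two atoms are directly bonded. Besides C4, N3 bears two methyl groups and an ethyl group made of C5 and C7. H7 starts on C7, the terminal carbon of that ethyl group, and has to reach C4. C5 leaves N3 and stays bonded to C7, and C7-C5 rises to a double bond. On the product side, N3 is neutral in the amine `CC[CH2:4][N:3](C)C`, C4 carries the former H7, and C5 and C7 make up the alkene `C=C`.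

The step drawn here, read from left to right, is an alpha',beta elimination of a free ammonium ylide over five centres, the ylide carbon taking the beta hydrogen, giving an alkene and a tertiary amine.

Two neutral molecules come from one species that bears two formal charges. How high does the saddle point between these two ends lie? What number does it take when the energy of the same structures is evaluated at other levels of theory? And where does the step end?

The level is ωB97M-V/def2-TZVP//B3LYP-D3(BJ)/def2-SVP in the gas phase and the energies are given in electronic energy, unless something else is named; a barrier is counted from the reactant at its lowest located minimum. On that footing, the calculation assigns this saddle point a barrier of 14.2 kcal/mol in electronic energy above the reactant at its lowest located minimum at ωB97M-V/def2-TZVP//B3LYP-D3(BJ)/def2-SVP in the gas phase.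

One saddle point can be quoted with several numbers. Here the structures stay fixed and the level used for the energy changes. Keeping the structures of the saddle point and of the minima on both sides as B3LYP-D3(BJ)/def2-SVP gave them, the barrier in electronic energy above the reactant at its lowest located minimum in the gas phase is 5.9 kcal/mol at B3LYP-D3(BJ)/def2-SVP, 6.5 kcal/mol at B3LYP-D3(BJ)/6-31G(d), 13.2 kcal/mol at M06-2X/def2-TZVP, 11.1 kcal/mol at ωB97X-D/def2-SVP and 14.2 kcal/mol at ωB97M-V/def2-TZVP. Each entry can also be set against the level that supplied the geometries. Starting from that reference, in electronic energy in the gas phase, the change from B3LYP-D3(BJ)/def2-SVP to B3LYP-D3(BJ)/6-31G(d)//B3LYP-D3(BJ)/def2-SVP moves the barrier, counted from the reactant at its lowest located minimum, by 0.6 kcal/mol, which counts as about the same. For the next comparison, in electronic energy in the gas phase, the change from B3LYP-D3(BJ)/def2-SVP to M06-2X/def2-TZVP//B3LYP-D3(BJ)/def2-SVP raises the barrier, counted from the reactant at its lowest located minimum, by 7.3 kcal/mol. For the third comparison, in electronic energy in the gas phase, the change from B3LYP-D3(BJ)/def2-SVP to ωB97X-D/def2-SVP//B3LYP-D3(BJ)/def2-SVP raises the barrier, counted from the reactant at its lowest located minimum, by 5.2 kcal/mol.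

There remains the other end of the path, with the amine and the alkene formed. The step has a reaction energy of -46.5 kcal/mol in electronic energy between the minima at the two ends of the path at B3LYP-D3(BJ)/def2-SVP in the gas phase. The step has a reaction energy of -43.6 kcal/mol in electronic energy between the minima at the two ends of the path at ωB97M-V/def2-TZVP//B3LYP-D3(BJ)/def2-SVP in the gas phase.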